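Which groups sit on the reacting atoms? The step as drawn is `COC(=O)[C:7]1=[C:4](C(C)=O)[O:2][C:3](=[O:1])[C:9]1=[O:5]>>COC(=O)[C:7]([C:4](C(C)=O)=[O:2])=[C:9]=[O:5].[C-:3]#[O+:1]`. The ring has five atoms. C7 carries the methyl ester group and C4 the acetyl group, with a double bond between these two ring carbons. C3 and C9 each carry a carbonyl oxygen, O1 and O5, and C3 is also bonded to the ring oxygen O2.

Which bonds change? O2-C3 and C3-C9 break, so C3 leaves with O1. O2-C4 rises to a double bond, C9-C7 rises to a double bond, O1-C3 rises to a triple bond, and C7-C4 drops to a single bond. The step drawn here, read from left to right, is a loss of carbon monoxide from a furan-2,3-dione to an alpha-oxoketene.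

What would one expect from these structures? The forecaster expected the ester and the acetyl group to ease the fragmentation. The forecaster reasoned that the strongly bound carbon monoxide should favour its departure too. Breaking two sigma bonds at once should stand against this as the main cost. For the overall energy, the forecaster weighed those two sigma bonds against the ketene carbonyl system and the triple bond of carbon monoxide. The forecaster concluded that the step would be uphill in electronic energy.

How high is the barrier? What follows is electronic energy at ωB97M-V/def2-TZVP on geometries from B3LYP-D3(BJ)/def2-SVP in the gas phase wherever nothing else is named, with each barrier counted from the reactant at its lowest located minimum. The calculation arrives at a 22.6 kcal/mol barrier in electronic energy above the reactant at its lowest located minimum at ωB97M-V/def2-TZVP//B3LYP-D3(BJ)/def2-SVP in the gas phase. The blind forecast of 29.0 kcal/mol for the barrier in electronic energy above the reactant at its lowest located minimum at ωB97M-V/def2-TZVP//B3LYP-D3(BJ)/def2-SVP in the gas phase lies 6.4 kcal/mol over the calculated value.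

What happens to this figure in other kinds of energy? Zero-point energy is the vibrational energy that a molecule retains even in its lowest vibrational state. With that term included, the saddle point stands at a 20.0 kcal/mol barrier in electronic energy with zero-point energy above the reactant at its lowest located minimum at ωB97M-V/def2-TZVP//B3LYP-D3(BJ)/def2-SVP in the gas phase. The enthalpy counterpart is a 20.6 kcal/mol barrier in enthalpy above the reactant at its lowest located minimum at ωB97M-V/def2-TZVP//B3LYP-D3(BJ)/def2-SVP in the gas phase. Free energy comes next, as a 19.2 kcal/mol barrier in free energy (harmonic, 1 atm) above the reactant at its lowest located minimum at ωB97M-V/def2-TZVP//B3LYP-D3(BJ)/def2-SVP in the gas phase. The treatment of the low modes after Grimme yields a 19.3 kcal/mol barrier in free energy (low modes after Grimme, 1 atm) above the reactant at its lowest located minimum at ωB97M-V/def2-TZVP//B3LYP-D3(BJ)/def2-SVP in the gas phase. The molar standard state comes with a 19.2 kcal/mol barrier in free energy (harmonic, 1 M) above the reactant at its lowest located minimum at ωB97M-V/def2-TZVP//B3LYP-D3(BJ)/def2-SVP in the gas phase, and with a 19.3 kcal/mol barrier in free energy (low modes after Grimme, 1 M) above the reactant at its lowest located minimum at ωB97M-V/def2-TZVP//B3LYP-D3(BJ)/def2-SVP in the gas phase.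

From where else can the count begin? The minimum at the reactant end of the path is a starting point of its own, and from it the calculation has a 22.6 kcal/mol barrier in electronic energy above the minimum at the reactant end of the path at ωB97M-V/def2-TZVP//B3LYP-D3(BJ)/def2-SVP in the gas phase.

Where does the step lead? The path closes with a reaction energy in electronic energy between the minima at the two ends of the path at B3LYP-D3(BJ)/def2-SVP in the gas phase that comes to 11.4 kcal/mol. Its two ends also show a reaction energy in electronic energy between the minima at the two ends of the path at ωB97M-V/def2-TZVP//B3LYP-D3(BJ)/def2-SVP in the gas phase that comes to 5.7 kcal/mol. The separate molecules have a reaction energy in electronic energy between the separate, relaxed molecules of the two sides at ωB97M-V/def2-TZVP//B3LYP-D3(BJ)/def2-SVP in the gas phase that comes to 5.2 kcal/mol. The blind forecast of 6.0 kcal/mol for the reaction energy in electronic energy between the separate, relaxed molecules of the two sides at ωB97M-V/def2-TZVP//B3LYP-D3(BJ)/def2-SVP in the gas phase lies 0.8 kcal/mol over the calculated value and counts as a hit.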